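`CC(=O)[N:2]=[S@@:9](C1CC1)[CH2:3][C:8](C)=[CH2:1]`

An acetyl group sits on N2 and a cyclopropyl group sits on S9 in the step `CC(=O)[N:2]=[S@@:9](C1CC1)[CH2:3][C:8](C)=[CH2:1]>>CC(=O)[N:2]([CH2:1][C:8](C)=[CH2:3])[S:9]C1CC1`. In the reactant, a double bond joins N2 to S9, and S9 also holds C3, a methylene carbon. C8, next to C3, bears a methyl group and is double-bonded to C1, a methylene end. S9 is drawn with a defined configuration.

As drawn, from left to right, this step is a [2,3] rearrangement of an allyl sulfilimine to an N-allyl sulfenamide.

Which bonds are new on the product side, and which are gone? C1-N2 forms, a new bond that joins the methylene end to the nitrogen. C3-S9 breaks, and the sulfur is parted from the carbon chain.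

What becomes of the three carbons between those two sites? C8-C3 rises to a double bond, and C1-C8 drops to a single bond. C3 is now the methylene end, while C1 is the methylene carbon attached to nitrogen.

What stands at nitrogen and sulfur in the product, `[CH2:3]=[C:8](C)[CH2:1][N:2]([S:9]C1CC1)C(C)=O`? N2 holds three partners: the acetyl carbon, S9 and C1. The sulfur-nitrogen bond is drawn single. S9 holds N2 and the cyclopropyl group, and it is drawn with no defined configuration.

A reaction energy is the difference between the reactant and the product, each at its lowest located minimum; all energies are electronic energies in the gas phase; one set of geometries, optimised at B3LYP-D3(BJ)/def2-SVP, serves both levels. At B3LYP-D3(BJ)/def2-SVP this step's reaction energy is -29.0 kcal/mol; at ωB97M-V/def2-TZVP it is -22.1 kcal/mol, a shift of +6.9 kcal/mol. Among the 70 steps counted for this class, the same change of level shifts the reaction energy by +6.8 kcal/mol in the median, by +5.8 kcal/mol to +8.2 kcal/mol in eight of ten; among those counted, this step lies inside that span. With a further step of this class in hand, add 6.8 kcal/mol to its reaction energy at B3LYP-D3(BJ)/def2-SVP to estimate the one at ωB97M-V/def2-TZVP, usually to within 1.4 kcal/mol, that span's farthest reach from its median; it is the shift's spread that the margin measures: how near either level comes to the true value is another matter. Worked on this step, -29.0 kcal/mol plus 6.8 kcal/mol makes -22.2 kcal/mol; the calculation at ωB97M-V/def2-TZVP has -22.1 kcal/mol; the two values lie 0.1 kcal/mol apart, inside the margin; the rule aside, 6.9 kcal/mol separates the value at B3LYP-D3(BJ)/def2-SVP from the value at ωB97M-V/def2-TZVP.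

How often such an estimate holds was counted on some computed cases of the class; for further cases it may hold less often.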